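A: Look at `FC(F)(F)[C:8]1=[C:9](C(F)(F)F)[C@@:6]2(C3OCCO3)[CH:4]=[CH:3][C@@H:7]1O2`. The two bridgeheads, C6 and C7, are joined by an oxygen bridge and by two carbon bridges. C6 carries the dioxolane ring, and C7 carries a hydrogen. C9 sits on C6 and C8 sits on C7, and each of these two alkene carbons bears a trifluoromethyl group. In the other carbon bridge, C4 sits on C6 and C3 sits on C7, and both bear hydrogens.

B: What can leave?

A: Either carbon bridge can depart as an alkyne. The oxygen and the remaining bridge then stay with the bridgeheads in a five-membered ring, a furan. Each path breaks two bonds.

B: Spell out the fork.

A: One way, C6-C9 and C7-C8 break: `FC(F)(F)[C:8]1=[C:9](C(F)(F)F)[C@:6]2(C3OCCO3)O[C@H:7]1[CH:3]=[CH:4]2>>FC(F)(F)[C:8]#[C:9]C(F)(F)F.C1COC([c:6]2o[cH:7][cH:3][cH:4]2)O1`. This releases the alkyne with both trifluoromethyl groups and leaves a furan with the dioxolane ring on C6. In that furan, C6-C4 and C3-C7 rise to double bonds and C4-C3 drops to a single bond, while C8-C9 rises to a triple bond in the alkyne. The other way, C6-C4 and C7-C3 break: `FC(F)(F)[C:8]1=[C:9](C(F)(F)F)[C@@:6]2(C3OCCO3)O[C@@H:7]1[CH:3]=[CH:4]2>>FC(F)(F)[c:8]1[c:9](C(F)(F)F)[c:6](C2OCCO2)o[cH:7]1.[CH:4]#[CH:3]`. This releases acetylene and leaves a furan that has the trifluoromethyl groups on C8 and C9 and the dioxolane ring on C6. There, C6-C9 and C8-C7 rise to double bonds and C9-C8 drops to a single bond, while C4-C3 rises to a triple bond in the acetylene. The reactants drawn for the two paths are mirror images, but either enantiomer can take either path.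

B: Before any calculation, what would one expect from these structures?

A: The forecaster reasoned that each transition state would resemble that of the forward cycloaddition. The height of each barrier should go with the electronic match between the forming furan and the departing alkyne.

B: And applied to this pair?

A: The forecaster argued that the alkyne with two trifluoromethyl groups would be strongly electron-poor and that it would pair well with the electron-rich furan forming on that path. Acetylene should be an unactivated partner, and the furan on that side should be a poorer partner with its two trifluoromethyl groups. The forecaster expected that the path losing the trifluoromethyl bridge would have the lower barrier, and the forecaster guessed a definite size for the gap. Energies are given in electronic energy at ωB97M-V/def2-TZVP//B3LYP-D3(BJ)/def2-SVP in the gas phase, unless something else is named, and a barrier is counted from the reactant at its lowest located minimum. On the order of the two barriers, the blind forecast that the loss of more substituted bridge path would have the lower barrier holds: the barrier in electronic energy above the reactant at its lowest located minimum at ωB97M-V/def2-TZVP//B3LYP-D3(BJ)/def2-SVP in the gas phase on the loss of less substituted bridge path, 41.9 kcal/mol, is higher than that on the loss of more substituted bridge path, 39.9 kcal/mol. The blind forecast of 5.0 kcal/mol for the gap by which the loss of more substituted bridge path would lie below the other, both barriers taken in electronic energy above the reactant at its lowest located minimum at ωB97M-V/def2-TZVP//B3LYP-D3(BJ)/def2-SVP in the gas phase, came out 3.0 kcal/mol too large.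

B: Now the saddle points. How far have the breaking bonds come on the path that releases the trifluoromethyl alkyne?

A: Bond orders are Wiberg bond orders in the IAO basis, at B3LYP-D3(BJ)/def2-SVP. In the calculation, C6-C9 has made 66% of its change in bond order at the transition state of the loss of more substituted bridge path, and C7-C8 has made 61% of its change in bond order. C6-C9 and C7-C8 are about equally far along at the transition state of the loss of more substituted bridge path.

B: And on the path that releases acetylene?

A: There, C6-C4 has made 60% of its change in bond order at the transition state of the loss of less substituted bridge path, and C7-C3 has made 60% of its change in bond order. In the optimised structure, at the transition state of the loss of less substituted bridge path, C6-C4 and C7-C3 are about equally far along.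

B: Set the two saddle points side by side.

A: The two paths are about the same in the mean share of their change in bond order that the two breaking bonds have made and the synchronicity, all at the transition state.

B: What do the barriers look like at the level used for the geometries?

A: Computed there, the barrier in electronic energy above the reactant at its lowest located minimum at B3LYP-D3(BJ)/def2-SVP in the gas phase on the loss of more substituted bridge path, 34.3 kcal/mol, is lower than that on the loss of less substituted bridge path, 37.1 kcal/mol.

B: Now the two sides of each reaction, with the fragments apart.

A: For the separated products, the reaction energy in electronic energy between the separate, relaxed molecules of the two sides at ωB97M-V/def2-TZVP//B3LYP-D3(BJ)/def2-SVP in the gas phase on the loss of more substituted bridge path, 27.3 kcal/mol, is higher than that on the loss of less substituted bridge path, 17.6 kcal/mol.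

B: And the final comparison of the two paths?

A: The loss of more substituted bridge path is favoured over the loss of less substituted bridge path, of the paths computed, and the barrier in electronic energy above the reactant at its lowest located minimum at ωB97M-V/def2-TZVP//B3LYP-D3(BJ)/def2-SVP in the gas phase of the loss of more substituted bridge path lies 2.0 kcal/mol below that of the loss of less substituted bridge path.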